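A: In `[N:5]1(C[C@H]2[C@H]([C@@H]2CN(C(c2cn(C)cn2)=O)Cc2cccc(Cl)c2)C1)C.[CH3:8][Cl:1]>>N(Cc1cc(ccc1)Cl)(C[C@H]1[C@@H]2C[N+:5](C[C@H]12)(C)[CH3:8])C(c1cn(cn1)C)=O.[Cl-:1]`, N5 carries a methyl group and two ring methylene carbons, and C8 is the methyl carbon of the chloromethane, bonded to Cl1 and three hydrogens.

B: And the rest of the substrate?

A: A side chain on the cyclopropane ring carries an amide group and two further rings.

B: Which bonds change?

A: N5-C8 forms and C8-Cl1 breaks. The step is a halide displacement at carbon by a tertiary amine.

B: What would one expect from those structures?

A: The forecaster reasoned that two neutral molecules give an ion pair. It expected that separating the charges would raise the barrier. The forecaster judged N5 a good nucleophile and the methyl carbon easy to reach. The forecaster thought the large substrate polarisable enough to help with the growing dipole. The forecaster argued that contact between the partners at the transition state should help too. It expected a barrier somewhat below that of a small trialkylamine reacting with chloromethane.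

B: And the geometry it anticipated?

A: The forecaster assumed a normal carbon-chlorine bond in the reactant and an ordinary ammonium bond in the product as its yardsticks. It expected a strongly stretched C8-Cl1 bond at the saddle point. It expected the new N5-C8 bond to be well formed there.

B: What does the saddle point have?

A: The optimised structure has N5-C8-Cl1 at 179° at the saddle, with lengths of 1.94 Å for N5-C8 and 2.32 Å for C8-Cl1 at the transition state. For comparison, the calculation gives C8-Cl1 measuring 1.79 Å at the reactant end of the path and N5-C8 measuring 1.50 Å in the path's last minimum. The blind guess of 1.98 Å for N5-C8 at the saddle point proved 0.04 Å too long. For C8-Cl1, the guess of 2.35 Å for C8-Cl1 proved 0.03 Å too long.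

B: And the bonding at the transition state?

A: Here, Wiberg bond orders and charges are those of GFN2-xTB. The same structure shows an N5-C8 bond order of 0.41 at the saddle and a C8-Cl1 bond order of 0.51.

B: Which partner gives up charge?

A: The substrate has given up charge at the saddle point, and the chloromethane has taken up charge at the saddle point.

B: How high does the barrier lie?

A: OrbMol v2 (a neural network potential) yielded the energies and structures. The scale is gas-phase electronic energy, from the isolated molecules, save where noted. The computed step comes to a barrier of 22.7 kcal/mol. As to that height, the blind guess of 20.0 kcal/mol for the barrier ended up 2.7 kcal/mol too low. The barrier is that of a single initial conformer. The potential imitates ωB97M-V in def2-TZVPD.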